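`Fc1ccc([N:1]=[N+:6]=[N-:5])cc1.CC(=O)[C:4]#[CH:9]`

Look first at what hangs on the atoms that react. On the azide, N1 carries the para-fluorophenyl ring, N6 sits in the middle of the chain, and N5 is the bare end with nothing else on it. On the alkyne, C4 carries the acetyl group and C9 carries only a hydrogen. The reaction as drawn is `Fc1ccc([N:1]=[N+:6]=[N-:5])cc1.CC(=O)[C:4]#[CH:9]>>CC(=O)[c:4]1[n:1](-c2ccc(F)cc2)[n:6][n:5][cH:9]1`. As drawn, from left to right, this step is a 1,3-dipolar cycloaddition of an azide to an alkyne.

Two bonds form, N1-C4 and N5-C9. That ties the nitrogen bearing the aryl group to the carbon bearing the acetyl group, and the bare nitrogen end to the carbon bearing the hydrogen. In the drawn product, three nitrogens and two carbons make up a five-membered ring, with the aryl group and the acetyl group on neighbouring ring atoms. C4-C9 is drawn triple in the alkyne and lies in the ring on the right-hand side; N6-N5 is drawn double in the azide and also lies in that ring.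

A drawing leaves two things open: how high the climb is and where the transition state stands on the way. For someone planning to run this, those are the first things to ask of a computed path. In what comes, energies are given in electronic energy at B3LYP-D3(BJ)/def2-SVP in the gas phase and a barrier is counted from the complex of the two partners, unless something else is named. Throughout, bond orders are Wiberg bond orders in the IAO basis and charges are IAO charges.

The atoms to look at are N1 with C4 and N5 with C9. 2% of the way along the stretch of the path in which the bonds change, the electronic energy at B3LYP-D3(BJ)/def2-SVP in the gas phase lies 10.7 kcal/mol above the complex of the two partners; N1-C4 measures 2.51 Å (bond order 0.06), N5-C9 measures 2.44 Å (0.09).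

How high is the top of the climb? The calculation gives a barrier of 17.6 kcal/mol at B3LYP-D3(BJ)/def2-SVP in the gas phase, in electronic energy, above the complex of the two partners. Beside it stands a barrier of 22.3 kcal/mol at ωB97M-V/def2-TZVP//B3LYP-D3(BJ)/def2-SVP in the gas phase, in electronic energy, above the complex of the two partners.

Where does the transition state lie? The transition state lies at 30% of the stretch of the path in which the bonds change.

How far along are the bond changes at that point? Judged by how far the bond changes have come at the transition state, 22% on average (under 40% early, over 60% late), the transition state is early; the per cent of the stretch says where it lies on the way, which is another measure. For the route as a whole, the path has a single stage.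

Now look again at N1-C4 and N5-C9. 99% of the way along the stretch of the path in which the bonds change, the electronic energy at B3LYP-D3(BJ)/def2-SVP in the gas phase lies 49.9 kcal/mol below the complex of the two partners; N1-C4 measures 1.45 Å (bond order 1.16), N5-C9 measures 1.38 Å (1.30). From the point at 99% of that stretch the energy has 14.3 kcal/mol yet to fall to the minimum at the product end of the path. The step comes with a reaction energy of -64.2 kcal/mol at B3LYP-D3(BJ)/def2-SVP in the gas phase, in electronic energy, between the minima at the two ends of the path.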